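I start with the drawing: `C[Se@:7](=[O:6])[CH:8]1CC(CC#N)(CC#N)[CH2:9]1>>C[Se:7][OH:6].N#CCC1(CC#N)C[CH:8]=[CH:9]1`. Selenium Se7 carries a methyl group and the oxygen O6, and it sits on C8. The ring has four carbons. C9 is the ring neighbour of C8, and it bears H9. Two cyanomethyl groups share the ring carbon next to C9.

Now I read off the changes. H9-O6 forms. H9-C9 breaks. C8-Se7 breaks. C9-C8 rises to a double bond, and Se7-O6 drops to a single bond. Se7 and O6 leave with H9 as the small molecule `C[Se]O`. The ring stays closed in the alkene `N#CCC1(CC#N)C=CC1`.

As drawn, from left to right, this step is a selenoxide syn elimination.

That gives me the step, and now I need its height. How high is the saddle point? And what do I mean by the barrier, when this one saddle point can carry several numbers? Which number belongs to which kind of energy, and which to which level?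

I fix my convention now: energies are given in electronic energy at ωB97M-V/def2-TZVP//B3LYP-D3(BJ)/def2-SVP in the gas phase and a barrier is counted from the reactant at its lowest located minimum, unless something else is named. On that footing, the step has a barrier of 30.0 kcal/mol in electronic energy above the reactant at its lowest located minimum at ωB97M-V/def2-TZVP//B3LYP-D3(BJ)/def2-SVP in the gas phase.

I move to the next kind of energy. Zero-point energy is the vibrational energy that a molecule keeps even in its lowest vibrational state. With that term included, the step has a barrier of 26.0 kcal/mol in electronic energy with zero-point energy above the reactant at its lowest located minimum at ωB97M-V/def2-TZVP//B3LYP-D3(BJ)/def2-SVP in the gas phase. I note the shift on the geometry's own level too: the barrier, counted from the reactant at its lowest located minimum, falls by 4.0 kcal/mol when electronic energy with zero-point energy takes the place of electronic energy at B3LYP-D3(BJ)/def2-SVP in the gas phase.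

Enthalpy is next, and the step has a barrier of 26.0 kcal/mol in enthalpy above the reactant at its lowest located minimum at ωB97M-V/def2-TZVP//B3LYP-D3(BJ)/def2-SVP in the gas phase.

Now free energy. I write down a barrier of 25.9 kcal/mol in free energy (harmonic, 1 atm) above the reactant at its lowest located minimum at ωB97M-V/def2-TZVP//B3LYP-D3(BJ)/def2-SVP in the gas phase. The matching shift is this: the barrier, counted from the reactant at its lowest located minimum, falls by 4.1 kcal/mol when free energy (harmonic, 1 atm) takes the place of electronic energy at B3LYP-D3(BJ)/def2-SVP in the gas phase.

I treat the low modes differently, and the step has a barrier of 25.9 kcal/mol in free energy (low modes after Grimme, 1 atm) above the reactant at its lowest located minimum at ωB97M-V/def2-TZVP//B3LYP-D3(BJ)/def2-SVP in the gas phase.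

I go back to the harmonic treatment and change the standard state, which gives a barrier of 25.9 kcal/mol in free energy (harmonic, 1 M) above the reactant at its lowest located minimum at ωB97M-V/def2-TZVP//B3LYP-D3(BJ)/def2-SVP in the gas phase. With both changes in place, I get a barrier of 25.9 kcal/mol in free energy (low modes after Grimme, 1 M) above the reactant at its lowest located minimum at ωB97M-V/def2-TZVP//B3LYP-D3(BJ)/def2-SVP in the gas phase.

That settles the kinds of energy. I keep the geometries now and change the level. On the geometries optimised at B3LYP-D3(BJ)/def2-SVP, the saddle point's and those of the minima on both sides, the barrier in electronic energy above the reactant at its lowest located minimum in the gas phase comes to 23.1 kcal/mol at B3LYP-D3(BJ)/def2-SVP, 25.5 kcal/mol at B3LYP-D3(BJ)/6-31G(d), 27.3 kcal/mol at M06-2X/6-31G(d), 23.9 kcal/mol at PBE0-D3(BJ)/def2-SVP and 30.0 kcal/mol at ωB97M-V/def2-TZVP.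

I take the shifts one at a time. To begin with, going from B3LYP-D3(BJ)/def2-SVP to B3LYP-D3(BJ)/6-31G(d)//B3LYP-D3(BJ)/def2-SVP, in electronic energy in the gas phase, raises the barrier, counted from the reactant at its lowest located minimum, by 2.4 kcal/mol. Next, going from B3LYP-D3(BJ)/def2-SVP to M06-2X/6-31G(d)//B3LYP-D3(BJ)/def2-SVP, in electronic energy in the gas phase, raises the barrier, counted from the reactant at its lowest located minimum, by 4.2 kcal/mol. Then I check the last one: going from B3LYP-D3(BJ)/def2-SVP to PBE0-D3(BJ)/def2-SVP//B3LYP-D3(BJ)/def2-SVP, in electronic energy in the gas phase, moves the barrier, counted from the reactant at its lowest located minimum, by 0.8 kcal/mol: the two values count as about the same.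

Where does the step lead? The path has a 4.3 kcal/mol reaction energy in electronic energy between the minima at the two ends of the path at B3LYP-D3(BJ)/def2-SVP in the gas phase. It also has a 6.5 kcal/mol reaction energy in electronic energy between the minima at the two ends of the path at ωB97M-V/def2-TZVP//B3LYP-D3(BJ)/def2-SVP in the gas phase.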